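`C[c:3]1o[c:1](O)[cH:6][c:9]1O`

Look at the bonds before anything else. One bond has to be made, C1-C3, the new bond across the ring. Around it, C1-C6 drops to a single bond, C9-C6 rises to a double bond, and C3-C9 drops to a single bond. Nothing is broken outright.

Now the structures. You start from `C[c:3]1o[c:1](O)[cH:6][c:9]1O`, a five-membered ring holding one oxygen, with a methyl group on C3 and hydroxyl groups on C1 and C9. C1 and C3 are the two carbons on either side of the ring oxygen. What happens when you join them? You get `C[C:3]12O[C:1]1(O)[CH:6]=[C:9]2O`. The oxygen, C1 and C3 now make a three-membered ring, and C1, C3, C9 and C6 make a four-membered ring that shares the C1-C3 edge with it. At the saddle point the reacting atoms C1 and C3 form a ring of three atoms with the bridging oxygen.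

How high is the climb to that saddle point, and how much of it is given back on the product side? For that you need a convention, so let me fix it: the level is B3LYP-D3(BJ)/def2-SVP in the gas phase and the energies are given in electronic energy, unless something else is named; a barrier is counted from the minimum at the reactant end of the path. At the geometry's own level you find an 80.2 kcal/mol barrier in electronic energy above the minimum at the reactant end of the path at B3LYP-D3(BJ)/def2-SVP in the gas phase. The product end of the path lies at a 62.0 kcal/mol reaction energy in electronic energy between the minima at the two ends of the path at B3LYP-D3(BJ)/def2-SVP in the gas phase.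

What do the other levels say about the same step? Take away the dispersion term and keep everything else: set against B3LYP-D3(BJ)/def2-SVP, B3LYP/def2-SVP//B3LYP-D3(BJ)/def2-SVP moves the barrier, counted from the minimum at the reactant end of the path, by 0.0 kcal/mol, which counts as about the same, both in electronic energy in the gas phase. The accompanying value for the product side is a 61.8 kcal/mol reaction energy in electronic energy between the minima at the two ends of the path at B3LYP/def2-SVP//B3LYP-D3(BJ)/def2-SVP in the gas phase.

Next in line comes a level with another name and another basis set: set against B3LYP-D3(BJ)/def2-SVP, M06-2X/def2-TZVP//B3LYP-D3(BJ)/def2-SVP lowers the barrier, counted from the minimum at the reactant end of the path, by 2.0 kcal/mol, both in electronic energy in the gas phase. Here the calculation gives a 58.0 kcal/mol reaction energy in electronic energy between the minima at the two ends of the path at M06-2X/def2-TZVP//B3LYP-D3(BJ)/def2-SVP in the gas phase.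

One level remains: set against B3LYP-D3(BJ)/def2-SVP, ωB97M-V/def2-TZVP//B3LYP-D3(BJ)/def2-SVP lowers the barrier, counted from the minimum at the reactant end of the path, by 2.9 kcal/mol, both in electronic energy in the gas phase. Its value for the two ends is a 56.5 kcal/mol reaction energy in electronic energy between the minima at the two ends of the path at ωB97M-V/def2-TZVP//B3LYP-D3(BJ)/def2-SVP in the gas phase.

Would you like the four barriers side by side for your notes? Write it down this way: on the geometries optimised at B3LYP-D3(BJ)/def2-SVP, the saddle point's and those of the minima on both sides, the barrier in electronic energy above the minimum at the reactant end of the path in the gas phase comes to 80.2 kcal/mol at B3LYP-D3(BJ)/def2-SVP, 80.2 kcal/mol at B3LYP/def2-SVP, 78.2 kcal/mol at M06-2X/def2-TZVP and 77.3 kcal/mol at ωB97M-V/def2-TZVP.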